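`O=c1o[cH:8][cH:2][cH:5][c:7]1C(F)(F)F.c1ccc([C:9]#[CH:6])nc1>>O=C1O[C@H:8]2[CH:2]=[CH:5][C@:7]1(C(F)(F)F)[CH:6]=[C:9]2c1ccccn1`

`O=c1o[cH:8][cH:2][cH:5][c:7]1C(F)(F)F.FC(F)(F)[C:9]#[CH:6]>>O=C1O[C@H:8]2[CH:2]=[CH:5][C@:7]1(C(F)(F)F)[CH:6]=[C:9]2C(F)(F)F`

One class holds both reactions shown: taken from left to right as drawn, either one is a Diels-Alder reaction of a 2-pyrone with an alkyne.

One swap separates the two: the group on C9, a pyridine ring joined through its carbon next to nitrogen in the 2-pyridyl member, a trifluoromethyl group in the trifluoromethyl member. Left-hand side, in both members: the same six-membered ring, made of the ring oxygen, C8, C2, C5, C7 and the carbonyl carbon, with a trifluoromethyl group of its own on C7. That group on C7 stands in both members and is not the swapped one. Its partner on the left is a terminal alkyne, C9 triple-bonded to C6, with hydrogen on C6.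

Right-hand side: one bicyclic product per member, with C7 and C8 as bridgeheads joined by three two-atom bridges: carbonyl carbon and ring oxygen, C5 and C2, C6 and C9. New on the right are C7-C6 and C8-C9, the two bonds that form. No bond between two atoms is gone outright. C5-C2 rises to a double bond. C7-C5 drops to a single bond, and C2-C8 drops to a single bond. C6-C9, triple on the left, is a double bond on the right.

The swapped group stands directly on an atom whose bonds change, on both sides: on the left on an alkyne carbon, on the right on a ring carbon, C9, which holds the new bond to C8 and the double bond to C6.

Right-hand side less left-hand side, taken between the separate, relaxed molecules of the two sides: that is either member's reaction energy; two reaction energies within 1.0 kcal/mol of each other are too close to call; otherwise the more negative one is named as the lower; at neither level is a structure relaxed again: reactants and products stand as optimised at B3LYP-D3(BJ)/def2-SVP; only the level changes; the reaction energies stay electronic and in the gas phase.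

Taken at B3LYP-D3(BJ)/def2-SVP, the reaction energy is -42.7 kcal/mol in the 2-pyridyl member's case and -43.9 kcal/mol in the trifluoromethyl member's; the two differ by 1.2 kcal/mol, with the trifluoromethyl member the lower.

The 2-pyridyl member's reaction energy at ωB97M-V/def2-TZVP amounts to -44.2 kcal/mol, the trifluoromethyl member's to -45.9 kcal/mol: a difference of 1.7 kcal/mol, and the trifluoromethyl member lies lower.

The difference, the trifluoromethyl member's reaction energy less the 2-pyridyl member's, is itself a reaction energy: that of a formal exchange, the trifluoromethyl member's reaction run forwards and the 2-pyridyl member's run backwards.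

As the level changes, the 2-pyridyl member's reaction energy shifts by -1.5 kcal/mol, the trifluoromethyl member's by -2.0 kcal/mol; the difference reads -1.2 kcal/mol at B3LYP-D3(BJ)/def2-SVP and -1.7 kcal/mol at ωB97M-V/def2-TZVP and so changes by 0.5 kcal/mol.

In this class, where 533 pairs of 315 reactions are counted, a pair's difference changes by a median of 0.4 kcal/mol, against 1.9 kcal/mol for a reaction energy alone, both as sizes; in eight pairs out of ten the change is 0.9 kcal/mol or less; of 414 pairs with a lower member at B3LYP-D3(BJ)/def2-SVP, that member is still the lower at ωB97M-V/def2-TZVP in 391, the other one in none, and the call is too close in 23; this pair was itself counted.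

Given a further pair from this class, the difference at ωB97M-V/def2-TZVP can be put equal to the one at B3LYP-D3(BJ)/def2-SVP, a rule that is off by 0.9 kcal/mol or less eight times out of ten; the lower member stays the lower in 391 of 414 pairs that can be ranked; one reaction energy alone shifts by 1.9 kcal/mol in the median, at least double the 0.4 kcal/mol of a difference; whether either level is right in itself, these counts do not say.

The rule, applied to this pair, misses by 0.5 kcal/mol, within the 0.9 kcal/mol allowed; the trifluoromethyl member stays the lower member, at B3LYP-D3(BJ)/def2-SVP and at ωB97M-V/def2-TZVP.

How often such an estimate holds was counted on some computed cases of the class; for further cases it may hold less often.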